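`c1ccc([CH:7]=[N+:6]=[N-:8])cc1.C[C:1]#[C:9]CC#N`

The bonds of this step change in a ring of five reacting atoms at the saddle point, C7, N6, N8, C1 and C9, and the reaction as drawn is `c1ccc([CH:7]=[N+:6]=[N-:8])cc1.C[C:1]#[C:9]CC#N>>C[C:1]1=[C:9](CC#N)[C@@H:7](c2ccccc2)[N:6]=[N:8]1`. As drawn, from left to right, this step is a 1,3-dipolar cycloaddition of a diazo compound to an alkyne.

In the diazo compound `[N-:8]=[N+:6]=[CH:7]c1ccccc1`, C7 bears the phenyl ring and one hydrogen, and N6 stands between C7 and the terminal N8. N6 carries the positive formal charge and N8 the negative one. In the alkyne `C[C:1]#[C:9]CC#N`, C1 bears the methyl group and C9 bears the methylene group that leads to the cyano group. C7-C9 and N8-C1 are the two new bonds. C7-N6 drops to a single bond, and the triple bond C1-C9 is drawn as a double bond in the product `CC1=C(CC#N)[C@@H](c2ccccc2)N=N1`.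

The saddle point and the minima on both sides were optimised at B3LYP-D3(BJ)/def2-SVP, and every other level named below is a single point on those geometries. How high is the saddle point, and what number does each level assign to it? Energies are given in electronic energy at B3LYP-D3(BJ)/def2-SVP in the gas phase and a barrier is counted from the separated molecules, unless something else is named. On its own geometries, the step has a barrier of 10.6 kcal/mol in electronic energy above the separated molecules at B3LYP-D3(BJ)/def2-SVP in the gas phase. A single point on these structures returns a barrier of 18.6 kcal/mol in electronic energy above the separated molecules at B3LYP/6-31G(d)//B3LYP-D3(BJ)/def2-SVP in the gas phase. The next single point returns a barrier of 13.7 kcal/mol in electronic energy above the separated molecules at M06-2X/6-311+G(d,p)//B3LYP-D3(BJ)/def2-SVP in the gas phase.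

What separates the two sides of the reaction in energy? The geometry's own level assigns the step a -50.8 kcal/mol reaction energy in electronic energy between the separate, relaxed molecules of the two sides at B3LYP-D3(BJ)/def2-SVP in the gas phase. The first single point assigns it a -45.4 kcal/mol reaction energy in electronic energy between the separate, relaxed molecules of the two sides at B3LYP/6-31G(d)//B3LYP-D3(BJ)/def2-SVP in the gas phase. The second single point assigns it a -52.1 kcal/mol reaction energy in electronic energy between the separate, relaxed molecules of the two sides at M06-2X/6-311+G(d,p)//B3LYP-D3(BJ)/def2-SVP in the gas phase.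

How far does each single-point barrier stand from the barrier on the geometry's own level? From B3LYP-D3(BJ)/def2-SVP to B3LYP/6-31G(d)//B3LYP-D3(BJ)/def2-SVP the barrier, counted from the separated molecules, rises by 8.0 kcal/mol; both barriers are in electronic energy in the gas phase. For the second single point, from B3LYP-D3(BJ)/def2-SVP to M06-2X/6-311+G(d,p)//B3LYP-D3(BJ)/def2-SVP the barrier, counted from the separated molecules, rises by 3.1 kcal/mol; both barriers are in electronic energy in the gas phase.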